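How does this step run from its structures, and how much does its barrier depend on the way it is calculated?

Start with what sits on the reacting atoms in the drawing: `C[BH-:1](C)[O+:2]=[CH:9]CC(F)F>>C[B:1](C)[O:2][CH2:9]CC(F)F`. The step drawn here, read from left to right, is a hydride shift from boron to carbon in the Lewis adduct of a borane and a carbonyl compound.

On the left, B1 carries two methyl groups, the hydrogen H1 and the oxygen O2. That makes four bonds at boron, and B1 bears a formal negative charge. O2 bears the matching formal positive charge and is joined to C9 by a double bond. C9 carries one hydrogen of its own and a methylene group, and that methylene group leads on to a carbon with two fluorines and one hydrogen. The carbonyl part of the adduct is therefore a three-carbon aldehyde with both fluorines on the end carbon of its chain, and the borane part is a boron atom with two methyl groups and one hydrogen.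

Now the changes. The hydrogen H1 passes from boron to carbon: B1-H1 breaks and H1-C9 forms. C9-O2 drops to a single bond. The bond between boron and oxygen is drawn as a single bond on both sides of the arrow. The bonds of the methyl groups and of the fluorinated chain stand outside the list of changes.

New in the product is the bond from C9 to H1, which leaves C9 with two hydrogens. O2 now links the chain to boron through two single bonds, and B1 has three bonds, with both formal charges gone.

Gas phase, electronic energies, barriers from the reactant at its lowest located minimum; the geometries come from B3LYP-D3(BJ)/def2-SVP. 11.2 kcal/mol at M06-2X/def2-TZVP, 11.3 kcal/mol at ωB97M-V/def2-TZVP: this step's barrier moves by +0.1 kcal/mol between the two. Eight of ten of the 120 steps of its class computed alike show a move between -0.3 kcal/mol and +0.4 kcal/mol, with a median of 0.0 kcal/mol: this step lies inside that span. The class's median move, 0.0 kcal/mol, is small: what counts on a next step of this class computed alike is the allowance: the barrier at M06-2X/def2-TZVP with the median added came within 0.4 kcal/mol of the barrier at ωB97M-V/def2-TZVP in eight of ten or more of these steps. This step's own sum, 11.2 kcal/mol, misses its barrier at ωB97M-V/def2-TZVP by 0.1 kcal/mol: within the allowance; with nothing added the two barriers lie 0.1 kcal/mol apart; this step is itself among the 120 steps counted.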